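`c1cncc([C:5]2=[CH:3][CH2:9][C:8](=[O:7])[CH2:6]2)c1>>[O+:7]#[C-:8].c1cncc([C:5]([CH:3]=[CH2:9])=[CH2:6])c1`

`Cl[C:5]1=[CH:3][CH2:9][C:8](=[O:7])[CH2:6]1>>[O+:7]#[C-:8].Cl[C:5]([CH:3]=[CH2:9])=[CH2:6]`

One class holds both reactions shown: taken from left to right as drawn, either one is a cheletropic loss of carbon monoxide from a cyclic ketone to a diene.

The single change between the two structures is the group on C5: the 3-pyridyl member carries a 3-pyridyl ring there, and the chloro member carries a chlorine atom. On the left-hand side of each reaction stands one molecule, a five-membered cyclic ketone whose ring runs C5, C3, C9, C8, C6. C8 is the carbonyl carbon and bears O7, C9 and C6 are the methylene carbons on either side of it, and C3 and C5 share the ring double bond. On the right-hand side stand two molecules: carbon monoxide, made up of C8 and O7, and an open-chain diene with the carbon chain C6, C5, C3, C9. In both members C9-C8 breaks and C6-C8 breaks, and the ring is gone. No new bond joins two atoms that are unbonded on the left-hand side. C9-C3 rises to a double bond, and so does C5-C6, while C3-C5 drops to a single bond. C8-O7 is drawn double on the left-hand side and triple on the right-hand side. On each side the group stands directly on C5, an atom whose own bonds change, and C5 is next to C6, the carbon that is cut from C8.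

Reactants and products keep the structures optimised at B3LYP-D3(BJ)/def2-SVP, at whichever level their energy is computed; gas phase and electronic energy are common to the four reaction energies; two reaction energies within 1.0 kcal/mol of each other are too close to call; otherwise the more negative one is named as the lower; one definition serves both members: right-hand side less left-hand side, taken between the separate, relaxed molecules of the two sides. At B3LYP/def2-SVP the reaction energy of the 3-pyridyl member is 29.2 kcal/mol and that of the chloro member 25.2 kcal/mol: the chloro member is lower in reaction energy by 4.0 kcal/mol. The reaction energies at B3LYP-D3(BJ)/def2-SVP are 32.0 kcal/mol (the 3-pyridyl member) and 28.3 kcal/mol (the chloro member); the chloro member's reaction energy is the lower of the two, by 3.7 kcal/mol. The difference, the chloro member's reaction energy less the 3-pyridyl member's, is what a formal exchange would cost or give: the chloro member's reaction forwards together with the 3-pyridyl member's backwards. Between B3LYP/def2-SVP and B3LYP-D3(BJ)/def2-SVP the shifts in reaction energy are +2.8 kcal/mol for the 3-pyridyl member, +3.1 kcal/mol for the chloro member; with its sign, the difference is -4.0 kcal/mol before and -3.7 kcal/mol after the change, 0.3 kcal/mol apart. From 264 reactions of this class 320 pairs were formed and counted: by size, reaction energies shift by 3.9 kcal/mol in the median and differences change by 0.2 kcal/mol; eight in ten differences change by no more than 0.4 kcal/mol; for the 192 pairs that can be ranked at B3LYP/def2-SVP, the ranking at B3LYP-D3(BJ)/def2-SVP is the same in 178, reversed in none and too close to call in 14; this pair is part of that count. For one more pair from the class, carry the difference at B3LYP/def2-SVP over unchanged; eight times out of ten the difference at B3LYP-D3(BJ)/def2-SVP lies within 0.4 kcal/mol of that; the ranking is kept in 178 of 192 ranked pairs; for a single reaction energy the median shift is 3.9 kcal/mol, two times the difference's 0.2 kcal/mol or more; the accuracy of either level is not what these counts test. This pair's own difference changes by 0.3 kcal/mol between the two settings, within the rule's 0.4 kcal/mol; the chloro member stays the lower member, at B3LYP/def2-SVP and at B3LYP-D3(BJ)/def2-SVP.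

How often such an estimate holds was counted on some computed cases of the class; for further cases it may hold less often.

B3LYP-D3(BJ)/def2-SVP puts the reaction energies too high: on the same geometries ωB97M-V/def2-TZVP gives +26.1 kcal/mol for the 3-pyridyl member and +24.0 kcal/mol for the chloro member.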